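What could a forecaster see of this step, and what could it not see? It could see the two structures and the bonds that change; it could see no number from any calculation. The step as drawn is `Cl/[C:1]([CH3:2])=[CH:11]/[CH:9]=[CH:5]\[CH:8]=[CH:3]\Cl>>Cl[C:1](=[CH2:2])/[CH:11]=[CH:9]\[CH:5]=[CH:8]/[CH2:3]Cl`. As drawn, from left to right, this step is a [1,7]-sigmatropic hydrogen shift.

What can be read off the drawing? On the left, C1 carries a chlorine and the methyl carbon C2, and H2 is one of the three hydrogens on C2. From C1 the chain runs through C11, C9, C5 and C8 to C3, which bears the second chlorine. The double bonds are drawn at C1-C11, C9-C5 and C8-C3. On the right, the former H2 is bonded to C3, and C2 is a methylene end on C1. So the H2-C2 bond breaks and the H2-C3 bond forms. C2-C1, C11-C9 and C5-C8 each rise to a double bond, while C1-C11, C9-C5 and C8-C3 each drop to a single bond.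

Three things have to be known: how high the barrier stands, how long the two bonds to H2 are at the transition state, and where on the path that transition state lies. The forecaster pictured the chain curled so that its two ends come close. It reasoned that the hydrogen would pass from one face of the chain to the other. The forecaster thought that the long chain could twist to allow this crossing. The forecaster expected the chlorine on C3 to ease the shift slightly. The chlorine on C1 was expected to make little difference. The forecaster reasoned that the cyclic arrangement would add an entropy cost to the free-energy barrier. It expected the step to be close to thermoneutral, perhaps slightly uphill. The transition state should sit near the middle of the path. The hydrogen should lie roughly equidistant from C2 and C3, with each distance somewhat stretched from a normal bond.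

Any energy needs its terms stated: energies are given in free energy (harmonic, 1 M) at ωB97M-V/def2-TZVP//B3LYP-D3(BJ)/def2-SVP in the gas phase, unless something else is named, and a barrier is counted from the reactant at its lowest located minimum. What separates the two ends? For the overall step the calculation finds a reaction energy in free energy (harmonic, 1 M) between the separate, relaxed molecules of the two sides at ωB97M-V/def2-TZVP//B3LYP-D3(BJ)/def2-SVP in the gas phase that comes to 7.3 kcal/mol. And what stands between them? The hydrogen has to cross a barrier of 30.5 kcal/mol in free energy (harmonic, 1 M) above the reactant at its lowest located minimum at ωB97M-V/def2-TZVP//B3LYP-D3(BJ)/def2-SVP in the gas phase. The blind forecast of 25.0 kcal/mol for the barrier in free energy (harmonic, 1 M) above the reactant at its lowest located minimum at ωB97M-V/def2-TZVP//B3LYP-D3(BJ)/def2-SVP in the gas phase came out 5.5 kcal/mol too low. How many stages does the crossing have? The path has a single stage.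

How long is the bond that has to break? The optimised structures give H2-C2 measuring 1.10 Å at the reactant end of the path and H2-C2 measuring 1.38 Å at the transition state. The forecast of 1.42 Å for H2-C2 came out 0.04 Å too long, which counts as a hit. And the bond that forms? Here the calculation has H2-C3 measuring 1.10 Å at the product end of the path and H2-C3 measuring 1.35 Å at the transition state. The forecast of 1.44 Å for H2-C3 came out 0.09 Å too long, which counts as a hit.

Lengths alone leave open what has happened to the electrons, and that needs terms of its own: the charges are IAO charges and the bond orders are of Wiberg's kind, in the IAO basis, at B3LYP-D3(BJ)/def2-SVP. Has charge gathered on the atoms in play? The migrating hydrogen has 0.15 e on H2 at the reactant end of the path and 0.17 e on H2 at the transition state. The carbon it leaves has -0.39 e on C2 at the reactant end of the path and -0.34 e on C2 at the transition state. The carbon that receives it has -0.14 e on C3 at the reactant end of the path and -0.19 e on C3 at the transition state.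

What of the chain? The bonds drawn double on the right stand at a bond order of 1.37 for C2-C1, a bond order of 1.45 for C11-C9 and a bond order of 1.48 for C5-C8. Those drawn double on the left stand at a bond order of 1.39 for C1-C11, a bond order of 1.38 for C9-C5 and a bond order of 1.31 for C8-C3. The two bonds to the hydrogen come to a bond order of 0.43 for H2-C2 and a bond order of 0.47 for H2-C3. How far has each of those two come? H2-C2 has made 54% of its change in bond order, and H2-C3 has made 50% of its change in bond order. On average the two forming and breaking bonds stand at 52% of their change in bond order. That leaves the place of the saddle point on the path. The blind forecast that the transition state would be central holds: the saddle point is central.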